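The first thought on seeing the two sides of this step would go to the small radical on the left. As drawn, the step is `c1[nH]ncc1-c1cc(F)[cH:6][cH:1][c:4]1Oc1c(F)cc(S(=O)(=O)Nc2sncn2)c(c1)F.F[C:9](F)F>>s1c(ncn1)NS(=O)(=O)c1c(F)cc(c(F)c1)O[C:4]1C(=CC(=[CH:6][C@H:1]1[C:9](F)(F)F)F)c1c[nH]nc1`. As drawn, the step is an addition of a small carbon radical to a carbon of a six-membered aromatic ring. The new bond is C1-C9. C1 is the ring carbon between C4 and C6, and C4 carries the aryloxy oxygen. In the product C1 bears the trifluoromethyl group and a hydrogen, and C4-C1 and C1-C6 are both drawn as single bonds.

The forecaster reasoned that the trifluoromethyl radical would be electrophilic and very reactive. Attack at C1 should place spin on C4, on C6 and on the ring carbon para to C1. The aryloxy oxygen on C4 should then stabilise that centre through lone-pair donation, which should suit the electron-poor radical. The forecaster thought that this donation should be weakened because the oxygen would be shared with a strongly electron-poor fluorinated ring. It judged that C1 would be open to attack with only hydrogen on it. The forecaster assumed that forming a strong carbon-carbon bond would remain clearly exothermic even with the aromatic ring given up. The forecaster pictured an early transition state with slight pyramidalisation at C1 and a forming C1-C9 bond that should remain long. The electronic barrier should be small, with polar matching to help. The forecaster argued that joining two molecules into one would cost translational and rotational entropy at the standard state, and that soft modes in the transition state should recover only part of that penalty. Electronic barrier and entropy penalty together should make up the free energy barrier.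

The measure is gas-phase free energy (Grimme's treatment of low modes, 1 atm and 298 K), from the isolated molecules. The neural network potential OrbMol v2 produced both energies and geometries.

The calculation places a 15.8 kcal/mol barrier on this addition. The blind guess of 12.0 kcal/mol for the barrier lies 3.8 kcal/mol under the calculated value. For the step as a whole it gives a reaction energy of -9.7 kcal/mol between the separated, relaxed molecules of the two sides. A single starting conformer underlies the barrier.

Turning to the ring bonds at C1, the reactant shows C4-C1 at 1.38 Å at the start of the path and C1-C6 measuring 1.39 Å at the path's start. The transition state has C4-C1 at 1.41 Å at the saddle point and C1-C6 measuring 1.41 Å at the saddle. The product shows a C4-C1 length of 1.50 Å at the end of the path and C1-C6 measuring 1.50 Å at the product end of the path. For the bond that forms, the product has C1-C9 at 1.54 Å at the product end. The saddle point shows C1-C9 at 2.19 Å in the transition state. The forecast of 2.30 Å for C1-C9 is 0.11 Å longer than the calculated value. The potential stands in for ωB97M-V with def2-TZVPD. One shift fitted to DFT on related steps raised the energy of the separated reactants by four tenths of a kcal/mol.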